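In `CC(=O)c1ccc([C:3]2=[CH:6][C:9](=[O:5])[C:8](=[O:1])[N:2]2C)cc1>>CC(=O)c1ccc(/[C:3]([CH:6]=[C:9]=[O:5])=[N:2]\C)cc1.[C-:8]#[O+:1]`, the bonds to break are N2-C8 and C8-C9. As drawn, from left to right, this step is a loss of carbon monoxide from a pyrrole-2,3-dione to an imidoylketene. Every bond in the products joins two atoms that are already bonded in the reactant, and the rest of the change lies in bond orders.

The reactant is a five-membered ring of N2, C3, C6, C9 and C8. N2 carries a methyl group and is bonded to both C3 and C8. C3 carries a benzene ring with an acetyl group para to the point of attachment, and it is double-bonded to C6. C6 carries one hydrogen and is bonded to C9. C9 and C8 are neighbouring carbonyl carbons: C9 holds O5, and C8 holds O1. C8 sits in the ring between C9 and N2, and its two ring bonds are the two that break. Breaking them opens the ring and frees C8 and O1 as carbon monoxide, `[C-:8]#[O+:1]`, where C8-O1 is drawn as a triple bond.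

The organic product is the open chain `C/[N:2]=[C:3](/[CH:6]=[C:9]=[O:5])c1ccc(C(C)=O)cc1`. Its new features are an imine and a ketene. N2-C3 rises to a double bond, with N2 still bearing its methyl group and C3 its acetylated benzene ring. C6-C3 drops to a single bond, and C9-C6 rises to a double bond. C6 keeps its hydrogen, and C9 now bears double bonds to both C6 and O5. C9-O5 is drawn as a double bond on both sides. The acetyl group and the benzene ring stand outside the list of bonds that change.

Counted from the reactant at its lowest located minimum; in this class one molecule passes through the saddle point; all at B3LYP-D3(BJ)/def2-SVP in the gas phase, the geometries and harmonic frequencies too. Zero-point energy is what a molecule's vibrations keep at absolute zero; a barrier takes in its change from starting point to saddle point. This reaction's barrier: 45.2 kcal/mol in electronic energy, 41.6 kcal/mol with zero-point energy; the correction is -3.6 kcal/mol. 176 reactions counted for the class: a median correction of -3.5 kcal/mol, four in five between -3.7 kcal/mol and -3.2 kcal/mol. Among these reactions a correction of -3.5 kcal/mol brought the electronic barrier to the one with zero-point energy, within a margin of 0.3 kcal/mol, in at least four cases in five. 45.2 kcal/mol less 3.5 kcal/mol leaves 41.7 kcal/mol; computed: 41.6 kcal/mol; the gap, 0.1 kcal/mol, lies inside the margin.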